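I start with the drawing. The reactant is `C=[C:2](/[N:7]=[CH:9]\O)[C:3](=C)N`. C2 carries a terminal methylene group, the nitrogen N7 and the carbon C3. C3 carries its own methylene group and an amino group. N7 is doubly bonded to C9, and C9 bears a hydroxyl group and one hydrogen.

Now the product, `[H]/[O+]=[CH:9]/[N:7]([C-:2]=C)[C:3](=C)N`. I compare atom by atom. N7 now holds three carbons: C9, C2 and C3. So C3-N7 forms. C2 and C3 are no longer joined, so C2-C3 breaks. C9-N7 drops to a single bond, and the bond from C9 to the oxygen rises to a double bond. The drawing puts a negative formal charge on C2 and a positive one on the oxygen next to C9. C3 keeps its methylene and amino groups and simply moves from C2 to N7. One bond forms, one breaks. That is the whole step.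

The saddle point and the minima on both sides of it were optimised at B3LYP-D3(BJ)/def2-SVP. The other two levels are single points on those same structures. My questions are plain. How high is the barrier for this shift of C3? How far does the number differ when I change the level?

I need a convention before any energy: barriers are counted from the minimum at the reactant end of the path; unless something else is named they are given in electronic energy, in the gas phase, at B3LYP-D3(BJ)/def2-SVP.

I take the shifts in order of the names, beginning with the same method without its added term. Here set against B3LYP-D3(BJ)/def2-SVP, B3LYP/def2-SVP//B3LYP-D3(BJ)/def2-SVP moves the barrier, counted from the minimum at the reactant end of the path, by 0.8 kcal/mol, which counts as about the same, both in electronic energy in the gas phase.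

Next I turn to the remaining level. In that case set against B3LYP-D3(BJ)/def2-SVP, M06-2X/def2-TZVP//B3LYP-D3(BJ)/def2-SVP raises the barrier, counted from the minimum at the reactant end of the path, by 2.4 kcal/mol, both in electronic energy in the gas phase.

Now the barriers themselves, in the same order. For the migration of C3, the barrier in electronic energy above the minimum at the reactant end of the path in the gas phase, always with the saddle point and the minima on both sides as optimised at B3LYP-D3(BJ)/def2-SVP, comes to 96.5 kcal/mol at B3LYP-D3(BJ)/def2-SVP, 95.7 kcal/mol at B3LYP/def2-SVP and 98.8 kcal/mol at M06-2X/def2-TZVP.

One question is left. Where does the charge-separated product lie relative to the reactant? I commit to the same sequence of levels. At the level of the geometry, the computed result is a reaction energy of 60.2 kcal/mol in electronic energy between the minima at the two ends of the path at B3LYP-D3(BJ)/def2-SVP in the gas phase. The first single point yields a reaction energy of 60.5 kcal/mol in electronic energy between the minima at the two ends of the path at B3LYP/def2-SVP//B3LYP-D3(BJ)/def2-SVP in the gas phase. The second single point yields a reaction energy of 60.8 kcal/mol in electronic energy between the minima at the two ends of the path at M06-2X/def2-TZVP//B3LYP-D3(BJ)/def2-SVP in the gas phase.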